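Bonds to make and break in `CS[C:1](=[S:4])[O:9][c:5]1ccc(C2OCCO2)cc1>>CS[C:1]([S:4][c:5]1ccc(C2OCCO2)cc1)=[O:9]`: C5-S4 has to be made, C5-O9 has to be broken. As drawn, from left to right, this step is a 1,3 shift of an aryl group from oxygen to sulfur in O-aryl thiono compounds.

Notes on the reactant, atom by atom. C1 is the thiocarbonyl carbon, with three neighbours: S4 through a double bond, O9 through a single bond, and a second sulfur that has no label and carries a methyl group. S4 is terminal, bonded to C1 alone. O9 is the bridging oxygen, with C1 on one side and C5 on the other. C5 is a carbon of a six-membered aromatic ring and carries no hydrogen; the ring carbons next to it are unsubstituted. Para to C5, the ring carries a five-membered acetal ring made of three carbons and two oxygens. It is attached through the carbon between those two oxygens, and its other two carbons are methylene groups. No atom in the drawing has a formal charge.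

Two more bonds change as drawn, both at C1: O9-C1 rises to a double bond and C1-S4 drops to a single bond. What is new in the product `CS[C:1](=[O:9])[S:4][c:5]1ccc(C2OCCO2)cc1`: S4 bridges C1 and C5, C5 bears sulfur in place of oxygen, and C1 is a carbonyl carbon with O9 as its terminal oxygen.

Electronic energies in the gas phase, barriers from the reactant at its lowest located minimum; both levels on geometries from B3LYP-D3(BJ)/def2-SVP. Between M06-2X/def2-TZVP and ωB97M-V/def2-TZVP this step's barrier moves by -2.4 kcal/mol: from 44.4 kcal/mol to 42.0 kcal/mol. In its class the 253 steps computed alike have a median move of -2.6 kcal/mol; between -2.8 kcal/mol and -2.4 kcal/mol fall eight of ten moves: this step lies at the upper edge of that span. On a next step computed alike the M06-2X/def2-TZVP barrier and the class's median together estimate the barrier that ωB97M-V/def2-TZVP would give, allowance 0.2 kcal/mol: the sum lay that near in eight of ten or more of the steps counted. Taken as it is, this step's barrier at M06-2X/def2-TZVP misses the one at ωB97M-V/def2-TZVP by 2.4 kcal/mol; counting the median in, the sum is 41.8 kcal/mol, the distance 0.2 kcal/mol: within the allowance. The 253 steps counted include this step.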